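`CN(C)C(=O)[CH:2]=[N+:5]=[N-:6].c1cc([C:9]#[CH:1])ccn1`

Let us start at the board with what the drawing hands us. On one partner, C2 carries a hydrogen and the carbonyl carbon of a dimethylamide group, and C2 is doubly bonded to N5. N5 is doubly bonded to the terminal N6, with a formal plus charge on N5 and a formal minus charge on N6. On the other partner, C9 and C1 are joined by a triple bond. C9 carries a pyridine ring, attached at the ring position opposite the ring nitrogen, and C1 carries a hydrogen. So each end of the chain C2, N5, N6 has an end of the alkyne to meet.

We write the step out in full: `CN(C)C(=O)[CH:2]=[N+:5]=[N-:6].c1cc([C:9]#[CH:1])ccn1>>CN(C)C(=O)[C@H:2]1[N:5]=[N:6][CH:1]=[C:9]1c1ccncc1`. As drawn, from left to right, this step is a 1,3-dipolar cycloaddition of a diazo compound to an alkyne. Read from left to right, two bonds form, C2-C9 and N6-C1, and the new ring holds C2, N5, N6, C1 and C9, five atoms in all. The dimethylamide group stays on C2 and the pyridine ring stays on C9. In the drawn product C2-N5 drops to a single bond, and C9-C1 stands as a double bond.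

What remains open is how the atoms get from one drawing to the other, and we walk the path from the reactant end to find out. By bond order is meant the Wiberg bond order in the IAO basis. Unless something else is named, barriers are counted from the complex of the two partners and given in electronic energy, in the gas phase, at B3LYP-D3(BJ)/def2-SVP.

Our eyes go to C2 and C9, and to N6 and C1, the atoms of the two bonds that form: 1% of the way along the stretch of the path in which the bonds change, the electronic energy at B3LYP-D3(BJ)/def2-SVP in the gas phase lies 11.2 kcal/mol above the complex of the two partners; C2-C9 measures 2.69 Å (bond order 0.05), N6-C1 measures 2.48 Å (0.07).

Where on this stretch does the transition state lie? 35% of the stretch of the path in which the bonds change lies before the transition state. That saddle point carries a barrier of 21.9 kcal/mol above the complex of the two partners, in electronic energy at B3LYP-D3(BJ)/def2-SVP in the gas phase. Beside it we set a barrier of 24.7 kcal/mol above the complex of the two partners, in electronic energy at ωB97M-V/def2-TZVP//B3LYP-D3(BJ)/def2-SVP in the gas phase.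

How far have C2-C9 and N6-C1 come at that saddle point? At the transition state the two forming bonds stand, on average, at 30% of their change in bond order; under 40% counts as early and over 60% as late, so it is early; the per cent of the stretch measures something else, the place on the way.

And do C2-C9 and N6-C1 change one after the other, or side by side? Along the path N6-C1 and C2-C9 change together. The path has a single stage. Bond by bond, C2-C9 reaches half of its change at 52% of the stretch of the path in which the bonds change, and N6-C1 reaches half of its change at 50% of that stretch.

We return to the same atoms, C2, C9, N6 and C1: 77% of the way along the stretch of the path in which the bonds change, the electronic energy at B3LYP-D3(BJ)/def2-SVP in the gas phase lies 7.6 kcal/mol below the complex of the two partners; C2-C9 measures 1.80 Å (bond order 0.80), N6-C1 measures 1.69 Å (0.88). The path goes on beyond the point at 77% of that stretch: the energy there is still 32.2 kcal/mol above the minimum at the product end of the path. The calculation gives a reaction energy of -39.8 kcal/mol between the minima at the two ends of the path, in electronic energy at B3LYP-D3(BJ)/def2-SVP in the gas phase.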